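`c1cc(-[c:8]2nc[cH:4][n:9][n:1]2)co1.CC(C)[C:5]#[CH:2]`

As drawn, a furan ring sits on C8 of the six-membered ring, an isopropyl group sits on C5 of the alkyne, and C4 and C2 each carry a hydrogen: `c1cc(-[c:8]2nc[cH:4][n:9][n:1]2)co1.CC(C)[C:5]#[CH:2]>>CC(C)[c:5]1[cH:4]cn[c:8](-c2ccoc2)[cH:2]1.[N:1]#[N:9]`. As drawn, from left to right, this step is a Diels-Alder reaction of a triazine or pyridazine with an alkyne in which dinitrogen leaves in the same kinetic step. From the saddle point the path followed at this level leads down to the aromatic ring and dinitrogen and passes the bicyclic adduct's geometry without stopping at a minimum. To name the two molecules, partner A is `[cH:4]1cn[c:8](-c2ccoc2)[n:1][n:9]1`, which bears N1, C4, C8 and N9, and partner B is `[CH:2]#[C:5]C(C)C`, which bears C2 and C5.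

Now the atoms around the reacting centres. C4 and C8 lie opposite each other in the six-membered ring. N9 and N1 are joined to each other and stand between them on one side. On the other side, C8 has a second ring nitrogen as its neighbour, and C4 has a ring carbon bearing hydrogen. Two bonds form, C4-C5 and C8-C2, and two break, C4-N9 and N1-C8, and N1 and N9 leave as dinitrogen. Each new bond joins a carbon with a group on it to a carbon with a hydrogen on it. Do the two new bonds form in step, or does one run ahead? Have the ring bonds begun to stretch by the saddle point?

The saddle point shows 2.12 Å for C4-C5 and 2.16 Å for C8-C2 and 1.39 Å for C4-N9 and 1.40 Å for N1-C8 at the transition state. For comparison, the drawn ring has C4-N9 at 1.33 Å at the reactant end of the path and N1-C8 at 1.34 Å.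

How far has each bond come? By bond order is meant the Wiberg bond order in the IAO basis, by charge the IAO charge, at B3LYP-D3(BJ)/def2-SVP. On the new bonds, C4-C5 has made 27% of its change in bond order at the transition state, and C8-C2 has made 26% of its change in bond order. On the ring bonds, C4-N9 has made 17% of its change in bond order, and N1-C8 has made 15% of its change in bond order. Along the path C4-C5 and C8-C2 change together, and along the path N1-C8 and C4-N9 change together. Between the two pairs, along the path C4-N9 lags behind C4-C5. The path runs in two stages through a single transition state, with no minimum between them. Across the four bonds, the four forming and breaking bonds have made 21% of their change in bond order on average at the transition state, and the saddle point is early.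

Which partner gives electrons as the molecules meet? In the calculation, partner B has given up 0.08 e of charge at the transition state, and partner A has taken up 0.08 e of charge at the transition state.

How high is the climb? Unless something else is named, barriers are counted from the separated molecules and given in free energy (low modes after Grimme, 1 atm), in the gas phase, at ωB97M-V/def2-TZVP//B3LYP-D3(BJ)/def2-SVP. The calculation gives a barrier of 38.4 kcal/mol in free energy (low modes after Grimme, 1 atm) above the separated molecules at ωB97M-V/def2-TZVP//B3LYP-D3(BJ)/def2-SVP in the gas phase.

What does it cost to bend each partner into shape? Here, The electronic distortion energy of partner A at B3LYP-D3(BJ)/def2-SVP in the gas phase, 23.3 kcal/mol, is larger than that of partner B, 13.9 kcal/mol. Opposite these costs stands an electronic interaction energy of -16.2 kcal/mol between the two distorted partners at the transition state at B3LYP-D3(BJ)/def2-SVP in the gas phase.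

Where does the step end? The computed end point is a -94.9 kcal/mol reaction energy in free energy (low modes after Grimme, 1 atm) between the separate, relaxed molecules of the two sides at ωB97M-V/def2-TZVP//B3LYP-D3(BJ)/def2-SVP in the gas phase.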